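`[H]/N=[C:1](\C=C)[C:5](=C)C.[NH3:6]`

Notes to self, straight from the drawing: C1 is an imine carbon, double-bonded to a nitrogen that carries one hydrogen, and it also bears a vinyl group; its neighbour C5 bears a methyl group and a terminal methylene joined by a double bond. The reaction as drawn: `[H]/N=[C:1](\C=C)[C:5](=C)C.[NH3:6]>>[H]/N=[CH:1]\C=C.C=[C:5](C)[NH2:6]`. The bonds that change in this step: a carbon-hydrogen bond forms, a carbon-nitrogen bond forms, a carbon-carbon bond breaks and a hydrogen-nitrogen bond breaks; the members of its class, steps that start from two molecules, drawn from a public data set and recomputed here, share this pattern. The class takes in which changing bonds share an atom and leaves out all else in a structure; in size the members go up to 10 non-hydrogen atoms. One molecule, `[H]/N=[C:1](\C=C)[C:5](=C)C`, is an imine with two carbon substituents on C1: the vinyl group and the isopropenyl unit, which is attached through C5. The other, `[NH3:6]`, is ammonia; N6 carries H6 and two further hydrogens. Neither molecule holds a ring as drawn, and neither carries a formal charge. Four bonds change, all among four atoms. C1-C5, the single bond between the two carbons, breaks, and N6-H6 breaks. C1-H6 forms and C5-N6 forms. At the saddle point these atoms make up a ring of four atoms, in the order C1, C5, N6, H6. New in the products: `[H]/N=[CH:1]\C=C` has the former H6 on C1, beside the imine nitrogen and the vinyl group, and `C=[C:5](C)[NH2:6]` has an amino group, built on N6, on C5, beside the methyl group and the methylene. In this class two molecules meet at the saddle point; its barriers here are measured from the separated molecules, at B3LYP-D3(BJ)/def2-SVP, gas phase, on that level's own geometries and harmonic frequencies. The energy that vibrations keep at absolute zero, the zero-point energy, differs between starting point and saddle point: that difference is added to the electronic barrier. This step has an electronic barrier of 75.7 kcal/mol; with zero-point energy it stands at 75.5 kcal/mol: a correction of -0.2 kcal/mol. Among 88 steps of this class the correction runs from -2.9 kcal/mol to -0.5 kcal/mol in four cases of five, with -1.9 kcal/mol as its median; the step told here lies over that range. The rule to carry over: electronic barrier less 1.9 kcal/mol gives the barrier with zero-point energy, within 1.4 kcal/mol for at least four in five counted steps. Tried on this step: 75.7 kcal/mol with 1.9 kcal/mol taken off comes to 73.8 kcal/mol; the calculation gives 75.5 kcal/mol: 1.7 kcal/mol off, outside the margin. B3LYP-D3(BJ)/def2-SVP puts this step's electronic barrier too low: on the same geometries ωB97M-V/def2-TZVP gives 83.4 kcal/mol.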